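The question: how high is the barrier of the step `CC(C)(F)[C:4]#[CH:8].C[S:9][OH:1]>>CC(C)(F)[C:4](=[CH2:8])[S@:9](C)=[O:1]`, and how does that figure depend on the kind of energy and on the level of theory?

Three bonds are at stake: C8-H1 forms, C4-S9 forms and O1-H1 breaks. H1 leaves O1 and ends on the terminal carbon C8. S9 ends on C4, the alkyne carbon joined to the carbon with the fluorine and the two methyl groups, and O1 stays on S9. As drawn, from left to right, this step is a syn addition of a sulfenic acid to an alkyne over five centres, giving the vinyl sulfoxide.

What height does the saddle point of this step reach above the two separated molecules? What becomes of that height when the energy is counted in another way, and when the same structures are evaluated with another method?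

The level is ωB97M-V/def2-TZVP//B3LYP-D3(BJ)/def2-SVP in the gas phase, the energies are given in electronic energy and a barrier is counted from the separated molecules, unless something else is named. The starting figure for this step is an 8.5 kcal/mol barrier in electronic energy above the separated molecules at ωB97M-V/def2-TZVP//B3LYP-D3(BJ)/def2-SVP in the gas phase.

The kinds of energy now come one by one. The first stop on this route is a 7.7 kcal/mol barrier in electronic energy with zero-point energy above the separated molecules at ωB97M-V/def2-TZVP//B3LYP-D3(BJ)/def2-SVP in the gas phase. At the level of the geometry, the comparison runs like this: at B3LYP-D3(BJ)/def2-SVP in the gas phase, electronic energy with zero-point energy in place of electronic energy moves the barrier, counted from the separated molecules, by 0.8 kcal/mol: the two values count as about the same.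

The enthalpy of activation is the enthalpy of the saddle point, with zero-point and thermal motion included, measured from that of the starting molecules. For this step the calculation arrives at a 7.0 kcal/mol barrier in enthalpy above the separated molecules at ωB97M-V/def2-TZVP//B3LYP-D3(BJ)/def2-SVP in the gas phase. Back at the level of the geometry, at B3LYP-D3(BJ)/def2-SVP in the gas phase, enthalpy in place of electronic energy lowers the barrier, counted from the separated molecules, by 1.5 kcal/mol.

Next in line is free energy, where the step faces a 20.4 kcal/mol barrier in free energy (harmonic, 1 atm) above the separated molecules at ωB97M-V/def2-TZVP//B3LYP-D3(BJ)/def2-SVP in the gas phase. The matching shift also belongs here: at B3LYP-D3(BJ)/def2-SVP in the gas phase, free energy (harmonic, 1 atm) in place of electronic energy raises the barrier, counted from the separated molecules, by 11.9 kcal/mol. A different treatment of the low modes leaves the step with a 20.9 kcal/mol barrier in free energy (low modes after Grimme, 1 atm) above the separated molecules at ωB97M-V/def2-TZVP//B3LYP-D3(BJ)/def2-SVP in the gas phase. The standard state is the remaining choice, and the step then has an 18.5 kcal/mol barrier in free energy (harmonic, 1 M) above the separated molecules at ωB97M-V/def2-TZVP//B3LYP-D3(BJ)/def2-SVP in the gas phase. With both choices made, the computed value is a 19.0 kcal/mol barrier in free energy (low modes after Grimme, 1 M) above the separated molecules at ωB97M-V/def2-TZVP//B3LYP-D3(BJ)/def2-SVP in the gas phase.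

The level of theory is the second question, and here the structures stay untouched. With the saddle point and the minima on both sides kept as optimised at B3LYP-D3(BJ)/def2-SVP, the barrier in electronic energy above the separated molecules in the gas phase comes to 2.1 kcal/mol at B3LYP-D3(BJ)/def2-SVP, 5.3 kcal/mol at B3LYP-D3(BJ)/def2-TZVP, 8.8 kcal/mol at M06-2X/def2-TZVP, 9.5 kcal/mol at ωB97X-D/def2-TZVP and 8.5 kcal/mol at ωB97M-V/def2-TZVP. Taking the basis set alone, from B3LYP-D3(BJ)/def2-SVP to B3LYP-D3(BJ)/def2-TZVP//B3LYP-D3(BJ)/def2-SVP the barrier, counted from the separated molecules, rises by 3.2 kcal/mol; both barriers are in electronic energy in the gas phase. With the functional changed as well, from B3LYP-D3(BJ)/def2-SVP to M06-2X/def2-TZVP//B3LYP-D3(BJ)/def2-SVP the barrier, counted from the separated molecules, rises by 6.7 kcal/mol; both barriers are in electronic energy in the gas phase. The third comparison concerns a further functional: from B3LYP-D3(BJ)/def2-SVP to ωB97X-D/def2-TZVP//B3LYP-D3(BJ)/def2-SVP the barrier, counted from the separated molecules, rises by 7.4 kcal/mol; both barriers are in electronic energy in the gas phase.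

The step leads to the vinyl sulfoxide `C=C([S@](C)=O)C(C)(C)F`. The path has a -19.1 kcal/mol reaction energy in electronic energy between the minima at the two ends of the path at B3LYP-D3(BJ)/def2-SVP in the gas phase. The step delivers a -26.5 kcal/mol reaction energy in electronic energy between the minima at the two ends of the path at ωB97M-V/def2-TZVP//B3LYP-D3(BJ)/def2-SVP in the gas phase.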